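Question: given only the drawn structures of `C#[C:7]/[O+:6]=[C:2](/N)[NH:9][O-:5]>>C#[C:7][O:5][NH:9][C:2](N)=[O:6]`, what would one forecast for the barrier and the transition state of this shift, and what does the calculation return?

The forecaster could see the two structures, the list of bonds that change, and the method and medium asked about. It could see no energy, no distance and no bond order. The drawing shows this. In `C#[C:7]/[O+:6]=[C:2](/N)[NH:9][O-:5]` the ethynyl carbon C7 is bonded to O6, which bears a formal positive charge and is drawn with a double bond to C2. O5 bears a formal negative charge and is bonded to N9, which carries one hydrogen and is bonded to C2. An amino group completes C2. In `C#[C:7][O:5][NH:9][C:2](N)=[O:6]` no formal charges are left, C7 is bonded to O5, and C2 is drawn as a carbonyl carbon with O6. The new bond is O5-C7. The bond that is lost is C7-O6. The reacting atoms O6, C2, N9, O5 and C7 form a ring of five atoms at the transition state.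

The forecaster reasoned that a charge-separated reactant going to a neutral product should release much energy. It reasoned that the saddle point should therefore come early, with the new bond still long and the old one only slightly stretched. To the forecaster the negative oxygen was a strong nucleophile and the positive oxygen an excellent leaving group, and it thought that both would bring the barrier down. Against this, the forecaster argued that substitution at a linear alkyne carbon should be awkward, since the carbon would have to bend and would offer the incoming lone pair little room. The forecaster concluded that the two influences would leave a barrier of middling height.

Now the optimised geometry. For the bond that forms, the saddle point has an O5-C7 distance of 1.76 Å at the transition state, against an O5-C7 distance of 1.31 Å at the product end of the path. On that distance, the blind forecast of 2.05 Å for O5-C7 at the transition state came out 0.29 Å too long. For the bond that breaks, the starting value is a C7-O6 distance of 1.31 Å at the reactant end of the path, and the saddle point has a C7-O6 distance of 1.44 Å at the transition state. The forecast of 1.75 Å for C7-O6 came out 0.31 Å too long.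

Lengths alone leave open how far the electrons have moved. A word on definitions: the bond orders are of Wiberg's kind, in the IAO basis and the charges are IAO charges, at B3LYP-D3(BJ)/def2-SVP. The calculation finds an O5-C7 bond order of 0.49 at the transition state and a C7-O6 bond order of 0.86. Counted as progress, O5-C7 has made 43% of its change in bond order, and C7-O6 has made 22% of its change in bond order. The chain that links the two oxygens shows an N9-O5 bond order of 1.04, a C2-O6 bond order of 1.20 and an N9-C2 bond order of 1.37. The attacking oxygen appears as O5 with a charge of -0.48 e at the reactant end of the path and as O5 with a charge of -0.40 e at the transition state. As for the course of the change, along the path the bonds change in one stage. Averaged over the pair, the two forming and breaking bonds have made 32% of their change in bond order on average at the transition state. Where the saddle point lies on the path: the blind forecast that the transition state would be early holds: this is an early transition state.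

The energies remain. By convention, the level is ωB97M-V/def2-TZVP//B3LYP-D3(BJ)/def2-SVP in the gas phase and the energies are given in electronic energy, unless something else is named; a barrier is counted from the minimum at the reactant end of the path. The two ends of the path are separated by a -36.0 kcal/mol reaction energy in electronic energy between the minima at the two ends of the path at ωB97M-V/def2-TZVP//B3LYP-D3(BJ)/def2-SVP in the gas phase. The climb was evaluated with three functionals on the same geometries. Two of them yield a 16.9 kcal/mol barrier in electronic energy above the minimum at the reactant end of the path at B3LYP-D3(BJ)/def2-SVP in the gas phase and a 16.8 kcal/mol barrier in electronic energy above the minimum at the reactant end of the path at M06-2X/def2-TZVP//B3LYP-D3(BJ)/def2-SVP in the gas phase. The third yields a 13.9 kcal/mol barrier in electronic energy above the minimum at the reactant end of the path at ωB97M-V/def2-TZVP//B3LYP-D3(BJ)/def2-SVP in the gas phase. For this quantity, the blind forecast of 18.0 kcal/mol for the barrier in electronic energy above the minimum at the reactant end of the path at ωB97M-V/def2-TZVP//B3LYP-D3(BJ)/def2-SVP in the gas phase came out 4.1 kcal/mol too high.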